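The 2-furyl member is drawn as `C[C:8](=[O:6])/[CH:2]=[CH:3]\[O:7][C:1](=O)c1ccco1>>C/[C:8]([O:6][C:1](=O)c1ccco1)=[CH:2]/[CH:3]=[O:7]`, and the hydrogen member as `C[C:8](=[O:6])/[CH:2]=[CH:3]\[O:7][CH:1]=O>>C/[C:8]([O:6][CH:1]=O)=[CH:2]/[CH:3]=[O:7]`. Read from left to right, both reactions drawn here are of one class: each is a 1,5-shift of an acyl group between the two oxygens of an enol ester of a 1,3-dicarbonyl compound.

Both reactants share one chain of atoms: a methyl group on the ketone carbon C8, which carries the carbonyl oxygen O6, then the alkene carbons C2 and C3, then the enol oxygen O7 on C3. O7 is bonded to the ester carbon C1, which also carries a carbonyl oxygen of its own. In both reactions the new bond O6-C1 forms and O7-C1 breaks. Along the chain, C8-C2 and C3-O7 each rise to a double bond, while O6-C8 and C2-C3 each drop to a single bond. The one group that differs stands on C1. The 2-furyl member has a 2-furyl group there, a five-membered ring with one oxygen, joined to C1 through the ring carbon next to that oxygen; the hydrogen member has a hydrogen atom. C1 takes up the bond to O6 and gives up the bond to O7, so the changed group sits directly on a reacting atom. The products are again enol esters: O6 is now the ester oxygen on C8, which still bears the methyl group, C8 and C2 are the alkene carbons, and C3 with O7 is an aldehyde group.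

Each structure is the one optimised in the gas phase, with the solvent model added by a single-point calculation; the zero of both barriers is the reactant at its lowest located minimum; all barriers here are electronic energies from one level, B3LYP-D3(BJ)/def2-SVP; no lower barrier is named where the two lie within 1.0 kcal/mol. The 2-furyl member comes to a barrier of 19.6 kcal/mol in the gas phase, the hydrogen member to one of 14.5 kcal/mol: the hydrogen member has the lower barrier, by 5.1 kcal/mol. In a conductor-like polarizable continuum model of acetonitrile, the 2-furyl member has a barrier of 19.7 kcal/mol and the hydrogen member one of 14.8 kcal/mol, a gap of 4.9 kcal/mol with the hydrogen member as the lower. With the change of medium the 2-furyl member's barrier moves by +0.1 kcal/mol and the hydrogen member's by +0.3 kcal/mol; taken as the hydrogen member's barrier less the 2-furyl member's, the gap is -5.1 kcal/mol in the gas phase and -4.9 kcal/mol in the conductor-like model of acetonitrile, a move of 0.2 kcal/mol. For the 311 pairs counted in this class, which 235 reactions make up, a single barrier moves by a median of 0.5 kcal/mol, the gap of a pair by a median of 0.3 kcal/mol, signs left aside; eight of ten gaps stay within 0.8 kcal/mol; among the 175 pairs with a called gap in the gas phase the order is the same in the conductor-like model of acetonitrile for 149, the other way round for none and too close to call for 26; this pair is one of those counted. For a further pair of this class, what the gap is in the gas phase serves as the estimate in the conductor-like model of acetonitrile, and eight of ten stay within 0.8 kcal/mol of that; a single barrier moves further, though by less than twice as much: 0.5 kcal/mol in the median against 0.3 kcal/mol; what is counted is what the change of medium does to a pair's gap, not the error of the continuum model. With 0.2 kcal/mol, the move of this pair's gap lies within the allowance of 0.8 kcal/mol; the hydrogen member has the lower barrier in the gas phase and in the conductor-like model of acetonitrile alike: the order holds.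

How often such an estimate holds was counted on some computed cases of the class; for further cases it may hold less often.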